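`CS[c:6]1o[cH:1][cH:5][cH:2]1.FC(F)[CH:8]=[O:3]>>CS[C@:6]12O[C@H:1]([CH:5]=[CH:2]1)[O:3][C@@H:8]2C(F)F`

`CC[c:6]1o[cH:1][cH:5][cH:2]1.FC(F)[CH:8]=[O:3]>>CC[C@:6]12O[C@H:1]([CH:5]=[CH:2]1)[O:3][C@@H:8]2C(F)F`

One class holds both reactions shown: taken from left to right as drawn, either one is a hetero-Diels-Alder reaction of a diene with a heterodienophile.

The single change between the two structures is the group on C6: the methylthio member has a methylthio group there, bound through sulfur, and the ethyl member has an ethyl group, bound through its methylene carbon. The left-hand side of each reaction holds two separate molecules: a furan ring carrying that group, and difluoroacetaldehyde, with C8 as its carbonyl carbon and O3 as its carbonyl oxygen. The right-hand side holds one bicyclic molecule, in which a six-membered ring of C6, C2, C5, C1, O3 and C8 is bridged across C6 and C1 by the furan oxygen. In both members, C6-C8 forms and C1-O3 forms. No connection between atoms is lost. C6-C2 drops to a single bond, C5-C1 drops to a single bond, and C8-O3 drops to a single bond, while C2-C5 rises to a double bond. The changed group sits directly on C6, an atom whose bonds change. On the left-hand side, C6 is a ring carbon bound to the furan oxygen, C2 and the group; on the right-hand side, it is also bound to C8, as one end of a new bond.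

Reactants and products keep the structures optimised at B3LYP-D3(BJ)/def2-SVP, at whichever level their energy is computed; what is compared throughout is the electronic reaction energy in the gas phase; both reaction energies are defined alike: the difference between the separate, relaxed molecules of the two sides, with the left-hand side subtracted; two reaction energies within 1.0 kcal/mol of each other are too close to call; otherwise the more negative one is named as the lower. At B3LYP-D3(BJ)/def2-SVP, -0.2 kcal/mol is computed as the reaction energy of the methylthio member, -2.3 kcal/mol as that of the ethyl member, so that the ethyl member lies 2.1 kcal/mol lower. For the reaction energy at ωB97M-V/def2-TZVP the calculation returns -3.8 kcal/mol for the methylthio member and -5.6 kcal/mol for the ethyl member; the ethyl member's reaction energy is the lower of the two, by 1.8 kcal/mol. The difference, the ethyl member's reaction energy less the methylthio member's, is what a formal exchange would cost or give: the ethyl member's reaction forwards together with the methylthio member's backwards. Putting ωB97M-V/def2-TZVP in place of B3LYP-D3(BJ)/def2-SVP shifts the methylthio member's reaction energy by -3.6 kcal/mol and the ethyl member's by -3.3 kcal/mol: the difference goes from -2.1 kcal/mol to -1.8 kcal/mol, a change of 0.3 kcal/mol. From 1,358 reactions of this class 1,499 pairs were formed and counted: 0.5 kcal/mol is the median size of a difference's change, 1.3 kcal/mol that of a reaction energy's shift; in eight pairs out of ten the change is 1.3 kcal/mol or less; 1,075 pairs can be ranked at B3LYP-D3(BJ)/def2-SVP, and at ωB97M-V/def2-TZVP the ranking is unchanged in 960, reversed in 2 and lost, as too close, in 113; this pair is one of the pairs counted for the class. If a pair is a new one of this class, the difference at B3LYP-D3(BJ)/def2-SVP serves as the estimate at ωB97M-V/def2-TZVP, to within 1.3 kcal/mol eight times out of ten; the ranking is kept in 960 of 1,075 ranked pairs; a difference changes by 0.5 kcal/mol in the median, a reaction energy on its own shifts by 1.3 kcal/mol: at least twice as much; whether either level is right in itself, these counts do not say. In this pair the difference changes by 0.3 kcal/mol, within the rule's 1.3 kcal/mol; at B3LYP-D3(BJ)/def2-SVP as at ωB97M-V/def2-TZVP, the lower reaction energy belongs to the ethyl member.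

How often such an estimate holds was counted on some computed cases of the class; for further cases it may hold less often.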